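Take the groups as they sit in the drawing, on both sides of the arrow: `C/[C:7](=[CH:1]/[C:3](C(F)(F)F)=[O:6])[O:8][C:9](=O)c1ccc(Br)cc1>>C[C:7](/[CH:1]=[C:3](/C(F)(F)F)[O:6][C:9](=O)c1ccc(Br)cc1)=[O:8]`. The step drawn here, read from left to right, is a 1,5-shift of an acyl group between the two oxygens of an enol ester of a 1,3-dicarbonyl compound.

What sits at the reacting atoms on the left? C7 carries a methyl group, and it is joined to O8 by a single bond and to C1 by a double bond. C1 bears one hydrogen and links C7 to C3. C3 carries a trifluoromethyl group and is the carbon of a ketone carbonyl, double-bonded to O6. O8 is the ester oxygen: its other bond goes to C9, the carbonyl carbon of a benzoyl group whose ring has a bromine atom opposite the point of attachment. So you are looking at a chain of five atoms, O8, C7, C1, C3 and O6, with the acyl group on O8 at one end and a bare carbonyl oxygen, O6, at the other. The drawn double bond places O8 and C3 on the same side of C7 and C1.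

Which bonds change? One bond forms and one breaks: O6-C9 forms and O8-C9 breaks. C9 keeps its own carbonyl oxygen and its aryl ring. The four bonds of the chain each change order: O6-C3 drops to a single bond, C3-C1 rises to a double bond, C1-C7 drops to a single bond, and C7-O8 rises to a double bond.

And what is new on the right? The ester now stands at O6, on the carbon that bears the trifluoromethyl group, and the methyl group now stands on a ketone carbonyl, C7 with O8 as its oxygen.

B3LYP-D3(BJ)/def2-SVP, gas phase, for energies, geometries and harmonic frequencies alike; in this class one molecule passes through the saddle point, and both barriers count from the reactant at its lowest located minimum. Added here is the change in zero-point energy, the energy that a molecule's vibrations keep even at absolute zero. A correction of -0.9 kcal/mol leads from 16.0 kcal/mol in electronic energy to 15.1 kcal/mol with zero-point energy. 213 reactions of the class are counted: their median correction is -0.5 kcal/mol, and four of five run from -0.9 kcal/mol to -0.3 kcal/mol. A margin of 0.4 kcal/mol around the electronic barrier less 0.5 kcal/mol took in at least four in five of these reactions: keep it for a further reaction. For this reaction the median correction gives 15.5 kcal/mol, the computed barrier 15.1 kcal/mol: a gap of 0.4 kcal/mol, inside the margin.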